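Question: take the step `[CH2:4]=[CH2:5].CO[CH2:8][CH3:3]>>CO[CH:8]=[CH2:3].[CH3:5][CH3:4]` from the drawn structures to its transition state and its energies.

How evenly are two hydrogen atoms handed from one molecule to the other at the saddle point?

Read the structures. The reactants are ethene, `[CH2:4]=[CH2:5]`, and ethyl methyl ether, `CO[CH2:8][CH3:3]`. In the ether, C8 carries the methoxy oxygen, the hydrogen H8 and the neighbouring carbon C3. C3 is the methyl carbon of the ethyl group and carries H3. The products are methyl vinyl ether, `CO[CH:8]=[CH2:3]`, and ethane, `[CH3:5][CH3:4]`. Setting the two sides next to each other gives the list of changes. C8-H8 breaks and C3-H3 breaks. H8-C4 forms and C5-H3 forms. C8-C3 rises to a double bond, and C5-C4 drops to a single bond. The reacting atoms C8, H8, C4, C5, H3 and C3 make up a ring of six atoms at the transition state.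

The two sites of the ether differ. C8 has an oxygen neighbour, whereas C3 has only hydrogens besides C8. The two carbons of ethene are alike. Does the oxygen on C8 make one hydrogen transfer differ from the other in the geometry of the saddle point?

The distances come before anything else. For the two new bonds, the calculation gives that H8-C4 at the transition state, 1.34 Å, is shorter than C5-H3, 1.39 Å. For the two bonds of the ether that are given up, the calculation gives that C8-H8 at the transition state, 1.38 Å, and C3-H3, 1.36 Å, are about the same.

Distances alone do not say what share of its change each bond has made. For that, the charges are IAO charges and the bond orders are of Wiberg's kind, in the IAO basis, at B3LYP-D3(BJ)/def2-SVP on the data set's geometries. On the two breaking bonds the calculation finds that at the transition state, C8-H8 and C3-H3 are about equally far along. On the two forming bonds it finds that at the transition state, H8-C4 and C5-H3 are about equally far along. As a measure over the whole ring, the calculation gives a synchronicity of 0.98 at the transition state. Where does the saddle point stand between the two sides? By the calculation, on average the four forming and breaking bonds stand at 50% of their change in bond order at the transition state, and the transition state is central. Do the two hydrogens carry charge while they sit between their carbons? The calculation gives a charge of 0.13 e on H8 at the transition state and a charge of 0.13 e on H3.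

How high is the barrier for giving up two carbon-hydrogen bonds in one step? On the convention for the energies: what follows is electronic energy at B3LYP-D3/TZVP in the gas phase wherever nothing else is named, with each barrier counted from the separate reactants, each as the data set optimised it on its own. The energies are the RGD1 data set's own, at B3LYP-D3/TZVP; the set assigned the saddle point to this reaction with a trained classifier and reports no path followed from it at a DFT level; bond orders and charges are ours, at B3LYP-D3(BJ)/def2-SVP on the data set's geometries. The calculation gives a 48.5 kcal/mol barrier in electronic energy at B3LYP-D3/TZVP in the gas phase (above the separate reactants, each as the data set optimised it on its own). How do the two sides compare? The calculation gives a reaction energy of -6.9 kcal/mol in electronic energy at B3LYP-D3/TZVP in the gas phase (between the molecules of the two sides, each as the data set optimised it on its own). For the way back, in which ethane hands two hydrogens to the vinyl ether, the calculation gives a reverse barrier of 55.4 kcal/mol in electronic energy at B3LYP-D3/TZVP in the gas phase (above the separate products, each as the data set optimised it on its own).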